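`[CH:3]#[N+:4][NH-:6].CC/[CH:5]=[CH:9]\C>>CC[C@H:5]1[NH:6][N:4]=[CH:3][C@H:9]1C`

`[CH:3]#[N+:4][NH-:6].C/[CH:9]=[CH:5]\CO>>C[C@H:9]1[CH:3]=[N:4][NH:6][C@H:5]1CO`

Taken from left to right as drawn, the one reaction is a 1,3-dipolar cycloaddition of a nitrile imine to an alkene and so is the other.

Both reactions start from the same nitrile imine, a chain of C3, N4 and N6 with a positive formal charge on N4 and a negative one on N6. In both, the alkene partner has its double bond between C9 and C5 and a methyl group on C9. In the ethyl member an ethyl group stands on C5; in the hydroxymethyl member a hydroxymethyl group stands there. The right-hand side of each reaction is one molecule, a five-membered ring of C3, N4, N6, C5 and C9 that carries no formal charges. Two bonds form: C3-C9 and N6-C5. C9-C5 drops to a single bond. C3-N4, a triple bond on the left-hand side, is a double bond on the right-hand side. The group on C5 is the one change from member to member. On the left-hand side it sits on an alkene carbon whose bonds change; on the right-hand side it sits on that same atom, now the ring carbon bonded to N6.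

Two reaction energies within 1.0 kcal/mol of each other are too close to call; otherwise the more negative one is named as the lower; either member's reaction energy is a difference between the separate, relaxed molecules of the two sides: right-hand side less left-hand side; the structures of reactants and products were optimised once, at B3LYP-D3(BJ)/def2-SVP, and their harmonic frequencies come from that level too; the level B3LYP-D3(BJ)/def2-SVP and the gas phase are common to the four reaction energies; the conditions behind a free energy are an ideal gas at 1 atm for each molecule, and 298.15 K; where two molecules become one, the free motion of two is traded for vibration in one, and the entropy so lost puts the reaction energy in free energy above the electronic one.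

The reaction energies in electronic energy are -62.6 kcal/mol (the ethyl member) and -65.9 kcal/mol (the hydroxymethyl member); the hydroxymethyl member's reaction energy is the lower of the two, by 3.3 kcal/mol.

In free energy the ethyl member shows a reaction energy of -42.9 kcal/mol, the hydroxymethyl member one of -46.3 kcal/mol; the difference comes to 3.4 kcal/mol, and the lower value belongs to the hydroxymethyl member.

On paper, the hydroxymethyl member's reaction forwards and the ethyl member's backwards add up to an exchange, whose energy is the hydroxymethyl member's reaction energy less the ethyl member's.

The step from electronic energy to free energy changes the reaction energy of the ethyl member by +19.7 kcal/mol and that of the hydroxymethyl member by +19.6 kcal/mol; the difference reads -3.3 kcal/mol in electronic energy and -3.4 kcal/mol in free energy and so changes by 0.1 kcal/mol.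

Within the class (149 counted pairs from 178 reactions), the median shift of a reaction energy is 19.2 kcal/mol in size, the median change of a difference 0.4 kcal/mol; eight in ten differences change by 0.8 kcal/mol or less; for the 101 pairs that can be ranked in electronic energy, the ranking in free energy is the same in 93, reversed in none and too close to call in 8; this pair is part of that count.

On a further pair from this class, take the difference in free energy to be its value in electronic energy: within 0.8 kcal/mol of that value eight times out of ten; in 93 of the 101 ranked pairs the lower member stays the same; one reaction energy alone shifts by 19.2 kcal/mol in the median, at least double the 0.4 kcal/mol of a difference; the 0.8 kcal/mol reflects how the differences scatter, not how accurate the harmonic treatment is.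

This pair: a change of 0.1 kcal/mol in the difference, within the 0.8 kcal/mol that covers eight pairs in ten; in electronic energy as in free energy, the lower reaction energy belongs to the hydroxymethyl member.

How often such an estimate holds was counted on some computed cases of the class; for further cases it may hold less often.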